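`[CH2:8]=[N+:4]=[N-:3].COC(OC)[CH:5]=[C:2](C)C>>COC(OC)[C@H:5]1[N:3]=[N:4][CH2:8][C:2]1(C)C`

`[CH2:8]=[N+:4]=[N-:3].CC(C)C[CH:5]=[C:2](C)C>>CC(C)C[C@@H:5]1[N:3]=[N:4][CH2:8][C:2]1(C)C`

As drawn, from left to right, either reaction is a 1,3-dipolar cycloaddition of a diazo compound to an alkene.

The single change between the two structures is the group on C5. In the dimethoxymethyl member, C5 carries a carbon with one hydrogen and two methoxy groups. In the isobutyl member, C5 carries a methylene joined to a carbon with two methyl groups. One partner in each reaction is diazomethane, a chain of three atoms, C8, N4 and N3, with a positive formal charge on N4 and a negative formal charge on N3. The other partner is an alkene with its double bond between C2 and C5; C2 bears two methyl groups, and C5 bears one hydrogen and the varied group. In both members, C8-C2 forms and N3-C5 forms, and no bond is drawn as breaking. C8-N4 drops to a single bond, and C2-C5 drops to a single bond. The varied group is attached directly to C5, an atom that gains a bond. Each product is a neutral ring of five atoms, C2, C5, N3, N4 and C8, with two methyl groups on C2 and the varied group on C5, which is drawn as a stereocentre.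

Both kinds of energy rest on the geometries computed at B3LYP-D3(BJ)/def2-SVP, and the harmonic frequencies are computed there too; a gap is called only where it is larger than 1.0 kcal/mol; both members' barriers are counted from the separated molecules; the level B3LYP-D3(BJ)/def2-SVP and the gas phase apply to every barrier here; zero-point-corrected means that the zero-point energy of the harmonic vibrations is added to the electronic energy. The barriers in electronic energy are 13.6 kcal/mol for the dimethoxymethyl member and 17.4 kcal/mol for the isobutyl member; the dimethoxymethyl member's is the lower by 3.8 kcal/mol. In the zero-point-corrected energy the calculation gives 15.6 kcal/mol for the dimethoxymethyl member and 19.2 kcal/mol for the isobutyl member; the dimethoxymethyl member's is the lower by 3.6 kcal/mol. Between electronic energy and the zero-point-corrected energy the two barriers move by +2.0 kcal/mol (the dimethoxymethyl member) and +1.8 kcal/mol (the isobutyl member); with its sign, as the isobutyl member's barrier less the dimethoxymethyl member's, the gap reads +3.8 kcal/mol and then +3.6 kcal/mol: a move of 0.2 kcal/mol. With 144 pairs of 164 reactions of this class counted, the median size of a barrier's move is 1.9 kcal/mol, that of a gap's move 0.2 kcal/mol; 0.3 kcal/mol or less is the move of eight gaps in ten; 120 of the pairs have a gap that is called in electronic energy: in the zero-point-corrected energy the order is kept in 120 of these, turned round in none and too close to call in none; the class's count takes in this pair too. When a further pair of the class is taken up, the estimate of the gap in the zero-point-corrected energy is the gap in electronic energy, to within 0.3 kcal/mol in eight cases of ten; the barriers themselves move at least twice as far: 1.9 kcal/mol in the median against 0.2 kcal/mol; how true the harmonic treatment is lies outside these numbers. Here the gap moves by 0.2 kcal/mol, which is within the allowance of 0.3 kcal/mol; the pair's order holds: the dimethoxymethyl member has the lower barrier in electronic energy and in the zero-point-corrected energy.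

How often such an estimate holds was counted on some computed cases of the class; for further cases it may hold less often.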